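`CC(C)C[CH2:5][C:1](=O)[CH:3]=[N+:6]=[N-:7]>>CC(C)C[CH2:5][CH:3]=[C:1]=O.[N:6]#[N:7]`

`O=[C:1]([CH:3]=[N+:6]=[N-:7])[CH2:5]C1OCCO1>>[N:7]#[N:6].O=[C:1]=[CH:3][CH2:5]C1OCCO1`

The two reactions shown share their class: either one, taken from left to right as drawn, is a Wolff rearrangement.

The same five labelled atoms, C1, C3, C5, N6 and N7, carry the bond changes in the isobutyl member and in the 1,3-dioxolan-2-yl member. On the left-hand side of each stands a single molecule, a diazo ketone: the carbonyl carbon C1 is bonded to the methylene carbon C5 and to C3, and C3 holds one hydrogen and the diazo unit of N6 and N7. On the right-hand side of each stand two molecules, a ketene and dinitrogen. The right-hand side has a C5-C3 bond that the left-hand side lacks, and the C5-C1 and C3-N6 bonds of the left-hand side are gone. C1-C3 rises to a double bond, and N6-N7, drawn double on the left, is drawn triple on the right. The one group that is changed stands on C5: isobutyl in the one member, 1,3-dioxolan-2-yl in the other. On each side it sits directly on this atom, whose bonds change, and it ends up in the ketene. The ring of the 1,3-dioxolan-2-yl group has five atoms, two of them oxygen, and is attached to C5 through the carbon between those oxygens.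

The four numbers rest on the structures optimised at B3LYP-D3(BJ)/def2-SVP, on which the harmonic frequencies are computed at the same level; a reaction energy is, for both members, the difference between the separate, relaxed molecules of the two sides, left-hand side subtracted from right-hand side; the four reaction energies are computed at B3LYP-D3(BJ)/def2-SVP for the gas phase; reaction energies are ranked with their signs, the more negative being the lower, and not ranked at 1.0 kcal/mol or less apart; free energy is meant at 298.15 K, with each molecule as an ideal gas at 1 atm; where one molecule becomes two, vibration is traded for the free motion of a further molecule, and the entropy so gained puts the reaction energy in free energy below the electronic one.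

In electronic energy the isobutyl member shows a reaction energy of -21.4 kcal/mol, the 1,3-dioxolan-2-yl member one of -23.7 kcal/mol; the two differ by 2.3 kcal/mol, with the 1,3-dioxolan-2-yl member the lower.

The isobutyl member has a reaction energy of -33.6 kcal/mol in free energy, the 1,3-dioxolan-2-yl member one of -36.0 kcal/mol: the 1,3-dioxolan-2-yl member is lower in reaction energy by 2.4 kcal/mol.

The 1,3-dioxolan-2-yl member's reaction energy less the isobutyl member's equals the energy of an exchange on paper, in which the 1,3-dioxolan-2-yl member's reaction runs forwards and the isobutyl member's backwards.

On going from electronic energy to free energy the reaction energy of the isobutyl member shifts by -12.2 kcal/mol, the one of the 1,3-dioxolan-2-yl member by -12.3 kcal/mol; the difference was -2.3 kcal/mol and becomes -2.4 kcal/mol: a change of 0.1 kcal/mol.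

In this class, where 135 pairs of 108 reactions are counted, 0.4 kcal/mol is the median size of a difference's change, 12.5 kcal/mol that of a reaction energy's shift; in eight pairs out of ten the change is 0.7 kcal/mol or less; of 63 pairs with a lower member in electronic energy, that member is still the lower in free energy in 48, the other one in none, and the call is too close in 15; this pair was itself counted.

Given a further pair from this class, take the difference as it stands in electronic energy and use that value in free energy: eight pairs out of ten stay within 0.7 kcal/mol; the lower member stays the lower in 48 of 63 pairs that can be ranked; for a single reaction energy the median shift is 12.5 kcal/mol, two times the difference's 0.4 kcal/mol or more; agreement between the two settings is counted; the accuracy of the harmonic treatment is a separate matter.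

This pair's own difference changes by 0.1 kcal/mol between the two settings, within the rule's 0.7 kcal/mol; in electronic energy as in free energy, the lower reaction energy belongs to the 1,3-dioxolan-2-yl member.

How often such an estimate holds was counted on some computed cases of the class; for further cases it may hold less often.

With the geometries unchanged, a better level, ωB97M-V/def2-TZVP, gives electronic reaction energies of -32.4 kcal/mol for the isobutyl member and -35.3 kcal/mol for the 1,3-dioxolan-2-yl member.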